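`C[N+:3](C)([CH2:4][C:2](C(F)F)=[CH2:6])[O-:7]`

The bond to be made is C6-O7 and the bond to be broken is C4-N3, in the reaction `C[N+:3](C)([CH2:4][C:2](C(F)F)=[CH2:6])[O-:7]>>C[N:3](C)[O:7][CH2:6][C:2](C(F)F)=[CH2:4]`. In what follows, by bond order is meant the Wiberg bond order in the IAO basis, by charge the IAO charge. In the reactant, `[CH2:6]=[C:2]([CH2:4][N+:3](C)(C)[O-:7])C(F)F`, N3 carries a formal positive charge and O7 a formal negative charge. N3 bears two methyl groups, O7 and the methylene carbon C4. C4 is joined to C2, and C2 bears the difluoromethyl group and a double bond to the terminal methylene carbon C6. In the product, `[CH2:4]=[C:2]([CH2:6][O:7][N:3](C)C)C(F)F`, both formal charges are gone: N3 is neutral and remains bonded to O7 and to the two methyl groups, while O7 is now bonded to C6. The carbon chain changes as well. C2-C4 rises to a double bond, and C6-C2 drops to a single bond. C6 has no bond to a heteroatom in the reactant, and C4 has none in the product. The difluoromethyl group stays on C2 on both sides of the drawing, and the two methyl groups stay on N3. Oxygen is thus the atom that gains a partner, and C4 is the atom that gives one up. The step drawn here, read from left to right, is a [2,3]-Meisenheimer rearrangement of an allylic amine oxide. The atoms involved in the change are O7, N3, C4, C2 and C6.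

From here on energies enter, and unless the sentence names something else, read every energy as electronic energy at B3LYP-D3(BJ)/def2-SVP in the gas phase and every barrier as measured from the minimum at the reactant end of the path. The atoms to look at on the path are C6 and O7, and then C4 and N3. At 1% of the stretch of the path in which the bonds change, the electronic energy at B3LYP-D3(BJ)/def2-SVP in the gas phase is 4.8 kcal/mol above the minimum at the reactant end of the path, with C6-O7 at 2.72 Å (bond order 0.05), C4-N3 at 1.61 Å (0.81). Where does the transition state lie? The transition state is reached at 51% of the stretch of the path in which the bonds change. What height does the energy reach there? The climb comes to a barrier of 11.2 kcal/mol in electronic energy above the minimum at the reactant end of the path at B3LYP-D3(BJ)/def2-SVP in the gas phase, and beside it stands a barrier of 21.4 kcal/mol in electronic energy above the minimum at the reactant end of the path at ωB97M-V/def2-TZVP//B3LYP-D3(BJ)/def2-SVP in the gas phase. How far have the two changing bonds come at the transition state? The two forming and breaking bonds have made 46% of their change in bond order at the transition state, on average: by that measure (under 40% early, over 60% late) it is central; where it lies on the way, in per cent of the stretch, is another measure. The path has a single stage.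

Beyond the transition state the atoms to look at are again C6, O7, C4 and N3. At 74% of the stretch of the path in which the bonds change, the electronic energy at B3LYP-D3(BJ)/def2-SVP in the gas phase is 5.8 kcal/mol above the minimum at the reactant end of the path, with C6-O7 at 1.66 Å (bond order 0.73), C4-N3 at 2.33 Å (0.18). At 74% of that stretch the path is not yet at its end: the energy there lies 20.1 kcal/mol above the minimum at the product end of the path. The calculation gives a reaction energy that comes to -14.3 kcal/mol in electronic energy between the minima at the two ends of the path at B3LYP-D3(BJ)/def2-SVP in the gas phase.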